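`CO[C:3]1=[C:8](C(F)(F)F)[O:7][C:6](=[O:1])[C:2]1=[O:4]`

The bonds that have to be broken are O7-C6 and C6-C2, and no two atoms that are apart in the reactant become bonded, in the reaction `CO[C:3]1=[C:8](C(F)(F)F)[O:7][C:6](=[O:1])[C:2]1=[O:4]>>CO[C:3]([C:8](C(F)(F)F)=[O:7])=[C:2]=[O:4].[C-:6]#[O+:1]`. The step drawn here, read from left to right, is a loss of carbon monoxide from a furan-2,3-dione to an alpha-oxoketene. The reactant `CO[C:3]1=[C:8](C(F)(F)F)[O:7][C:6](=[O:1])[C:2]1=[O:4]` is a five-membered ring with one ring oxygen. From O7 the ring runs to C6, which carries O1 as a carbonyl oxygen, then to C2, which carries O4 as a second carbonyl oxygen, then to C3 and C8, joined by the ring double bond, and C8 closes back on O7. C3 bears the methoxy group and C8 bears the trifluoromethyl group. With the two bonds gone, O1 is the sole partner of C6. That pair is the product `[C-:6]#[O+:1]`, carbon monoxide, drawn with a triple bond C6-O1, a formal negative charge on C6 and a formal positive charge on O1. The other product `CO[C:3](=[C:2]=[O:4])[C:8](=[O:7])C(F)(F)F` is an open chain. C2-C3 rises to a double bond, and C2 with O4 forms the ketene end of this chain. C3-C8 drops to a single bond. O7-C8 rises to a double bond, and C8 is now a ketone carbon. Reaction energies are differences between the separate, relaxed molecules of the two sides; the geometries come from B3LYP-D3(BJ)/def2-SVP and stay the same at both levels; the energies are electronic, in the gas phase. At B3LYP/def2-SVP this step's reaction energy is 22.1 kcal/mol; at B3LYP-D3(BJ)/def2-SVP it is 24.8 kcal/mol; the shift is +2.7 kcal/mol. Over 350 counted steps of this class, the median shift is +3.0 kcal/mol, with eight of ten between +2.6 kcal/mol and +3.2 kcal/mol; among those counted, this step lies inside that span. For a further step of this class, its reaction energy at B3LYP/def2-SVP plus 3.0 kcal/mol stands for the one at B3LYP-D3(BJ)/def2-SVP, usually to within 0.4 kcal/mol, as far as that span reaches from the median; the margin is on the shift between the two levels alone, not on how accurate either level is. Worked on this step, 22.1 kcal/mol plus 3.0 kcal/mol makes 25.1 kcal/mol; at B3LYP-D3(BJ)/def2-SVP the calculation gives 24.8 kcal/mol; the difference, 0.3 kcal/mol, is inside the margin.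

How often such an estimate holds was counted on some computed cases of the class; for further cases it may hold less often.

On the same geometries the more reliable ωB97M-V/def2-TZVP gives this step a reaction energy of +17.0 kcal/mol.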